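Let's start at the reactant end of the path, where you have this bicyclic molecule with every bond still in place: `CC[C@@H]1[C@@H]([N+](=O)[O-])[C@@H:6]2[CH:7]=[CH:2][C@H:1]1[C:9](=O)[O:8]2`. Walk around the six-membered carbon ring with me. Two of its atoms, C1 and C6, are bridgeheads. On one side they are linked through C2 and C7, which share the double bond. On the other side they are linked through two saturated carbons: the one bearing the ethyl group is bonded to C1, and the one bearing the nitro group is bonded to C6. A third bridge joins the same two atoms: C9, which carries the carbonyl oxygen, is bonded to C1, and O8 joins C9 to C6.

Now read the whole step as drawn: `CC[C@@H]1[C@@H]([N+](=O)[O-])[C@@H:6]2[CH:7]=[CH:2][C@H:1]1[C:9](=O)[O:8]2>>O=[C:9]=[O:8].CC[C@@H]1[C@@H]([N+](=O)[O-])[CH:6]=[CH:7][CH:2]=[CH:1]1`. The step drawn here, read from left to right, is a retro-Diels-Alder loss of carbon dioxide from the bicyclic adduct of a 2-pyrone and an alkene. Read off what has to change. Two bonds break, C1-C9 and C6-O8. C9 and O8 leave with the carbonyl oxygen as `O=[C:9]=[O:8]`, and O8-C9 rises to a double bond. The carbon ring stays behind as `CC[C@H]1[CH:1]=[CH:2][CH:7]=[CH:6][C@@H]1[N+](=O)[O-]`, with the ethyl and nitro groups on their old carbons. In that ring C1-C2 and C7-C6 rise to double bonds, and C2-C7 drops to a single bond.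

Two conventions for our walk. As we go, read every energy as electronic energy at B3LYP-D3(BJ)/def2-SVP in the gas phase unless the sentence names something else, and every barrier as measured from the minimum at the reactant end of the path. The bond orders are of Wiberg's kind, in the IAO basis.

Put your eye on the two breaking bonds, C1-C9 and C6-O8: 1% of the way along the stretch of the path in which the bonds change the electronic energy at B3LYP-D3(BJ)/def2-SVP in the gas phase lies 7.3 kcal/mol above the minimum at the reactant end of the path; C1-C9 measures 1.53 Å (bond order 0.92), C6-O8 measures 1.60 Å (0.83).

Where does the transition state lie? The transition state is reached at 51% of the stretch of the path in which the bonds change. How high does the path stand there? The calculation gives a barrier of 32.3 kcal/mol in electronic energy above the minimum at the reactant end of the path at B3LYP-D3(BJ)/def2-SVP in the gas phase. Beside it stands a barrier of 39.4 kcal/mol in electronic energy above the minimum at the reactant end of the path at ωB97M-V/def2-TZVP//B3LYP-D3(BJ)/def2-SVP in the gas phase. How far have the two breaking bonds gone at that point? At the transition state the two breaking bonds stand, on average, at 53% of their change in bond order; under 40% counts as early and over 60% as late, so it is central; the per cent of the stretch measures something else, the place on the way.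

Now C1-C9 and C6-O8 again: do they change together, or one after the other? Along the path C1-C9 lags behind C6-O8. C6-O8 reaches half of its change at 39% of the stretch of the path in which the bonds change; C1-C9 reaches half of its change at 59% of that stretch. Along the path the bonds change in one stage.

Go on along the path and keep your eye on C1-C9 and C6-O8: 76% of the way along the stretch of the path in which the bonds change the electronic energy at B3LYP-D3(BJ)/def2-SVP in the gas phase lies 23.0 kcal/mol above the minimum at the reactant end of the path; C1-C9 measures 2.09 Å (bond order 0.24), C6-O8 measures 2.33 Å (0.07). Mind you, the point at 76% of that stretch is not the path's end: its energy stands 33.1 kcal/mol above the minimum at the product end of the path. For the whole step, the calculation arrives at a -10.1 kcal/mol reaction energy in electronic energy between the minima at the two ends of the path at B3LYP-D3(BJ)/def2-SVP in the gas phase.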